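The forecaster could see the drawn structures, the list of bonds that change, and the method to be used. It could see no energy, no length and no charge from the calculation. The starting material is `O=CNCCO`, a formamide whose nitrogen carries a two-carbon chain ending in a hydroxyl group. With labels it reads `O=CN[CH2:5][CH2:9][OH:3]`. The products are `[CH2:9]=[CH:5]N[CH+][O-]` and water. To get there, O3-H5 forms, C5-H5 breaks and O3-C9 breaks. The reacting atoms O3, H5, C5 and C9 close a ring of four atoms at the transition state. No second molecule takes part, and the hydroxyl oxygen picks up the hydrogen itself.

The forecaster reasoned that a four-membered ring of this kind would be a costly way to lose water. It pictured the hydrogen crossing sideways over the carbon-carbon bond, with a badly bent new bond to oxygen. It also expected charge to separate, with C9 turning poorer in electrons and C5 richer. The forecaster thought the formamide nitrogen on C5 would help somewhat through its inductive pull and through conjugation with the new double bond. It argued that the nitrogen's own negative charge would work against this, so that the saving relative to a plain alcohol should stay small. For the geometry, the forecaster pictured a rather symmetric ring, in which both bonds to H5 would be caught roughly midway. From that it guessed the two lengths to H5 and judged that the transition state should be central.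

Now to the computed saddle point, starting with the moving hydrogen. In the starting minimum the calculation has C5-H5 measuring 1.11 Å at the reactant end of the path. On the way over, the optimised structure shows C5-H5 measuring 1.50 Å at the transition state. The forecast of 1.33 Å for C5-H5 is 0.17 Å shorter than the calculated value. On the oxygen side, the same structure has O3-H5 measuring 1.20 Å. For this contact, the forecast of 1.28 Å for O3-H5 is 0.08 Å longer than the calculated value and counts as a hit. The third bond of the ring is the carbon-oxygen bond, with O3-C9 measuring 1.42 Å at the reactant end of the path and O3-C9 measuring 1.80 Å at the transition state. The motion across the top carries a single imaginary frequency of 1809i cm-1. Within that motion, of the stretching of the three forming and breaking bonds in the imaginary mode, O3-H5 makes up 53%, and of the stretching of the three forming and breaking bonds in the imaginary mode, C5-H5 makes up 47%.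

How far has each bond come at this point? A word on the bookkeeping: the charges are IAO charges and the bond orders are of Wiberg's kind, in the IAO basis, at B3LYP-D3(BJ)/def2-SVP. By that count, C5-H5 stands at 60% of its change in bond order at the transition state, and O3-H5 stands at 52% of its change in bond order. For the bond to the leaving oxygen, O3-C9 stands at 42% of its change in bond order. In addition, on average the three forming and breaking bonds stand at 51% of their change in bond order. On the position of the saddle point along the path, the blind forecast that the transition state would be central holds: this is a central transition state.

What remains is the height of the climb. The convention for energies is this: barriers are counted from the minimum at the reactant end of the path; unless something else is named they are given in electronic energy, in the gas phase, at ωB97M-V/def2-TZVP//B3LYP-D3(BJ)/def2-SVP. The products end of the path gives a reaction energy in electronic energy between the minima at the two ends of the path at ωB97M-V/def2-TZVP//B3LYP-D3(BJ)/def2-SVP in the gas phase that comes to 12.1 kcal/mol. For the saddle point the calculation arrives at a barrier of 70.5 kcal/mol in electronic energy above the minimum at the reactant end of the path at ωB97M-V/def2-TZVP//B3LYP-D3(BJ)/def2-SVP in the gas phase. The blind forecast of 62.0 kcal/mol for the barrier in electronic energy above the minimum at the reactant end of the path at ωB97M-V/def2-TZVP//B3LYP-D3(BJ)/def2-SVP in the gas phase lies 8.5 kcal/mol under the calculated value.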